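Notes to self on a pair of amide fragmentations. Read the drawings before anything else. The hydroxy member is `C[NH:7][C:6](=O)[CH2:5]O>>O[CH3:5].C[N:7]=[C:6]=O`, the methyl member is `C[NH:7][C:6](=O)[CH2:5]C>>C[CH3:5].C[N:7]=[C:6]=O`. In both reactants N7 carries H7 and a methyl group, C6 is the carbonyl carbon, and C5 is the methylene carbon next to it. Between reactant and product, C5-H7 forms, N7-H7 breaks and C5-C6 breaks. The products are methyl isocyanate `C[N:7]=[C:6]=O` in both cases, plus `[CH3:5]O` or `C[CH3:5]`. At the saddle point the reacting atoms N7, H7, C5 and C6 form a ring of four atoms.

The one change is the group on C5: hydroxy or methyl. It sits directly on an atom that takes up one bond and gives up another.

What would one expect from the structures alone? The forecaster reasoned that H7 would arrive at C5 largely as a proton, so that C5 would carry negative charge at the saddle point. It argued that an oxygen on C5 should stabilise such a charge inductively, whereas a methyl group would push density onto C5. The forecaster thought the hydroxy group would also weaken C5-C6 somewhat, and that its oxygen could interact with the hydrogen in flight. Against this, it reasoned that an internal contact between the hydroxy group and the carbonyl oxygen would stabilise the hydroxy reactant and take back part of the advantage. The forecaster concluded that the hydroxy member would have the lower barrier, with a moderate gap expected.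

Convention for the energies: unless something else is named, an energy here is an electronic energy at B3LYP-D3/TZVP in the gas phase, and a barrier is counted from the reactant as the data set optimised it on its own. The energies are the RGD1 data set's own, at B3LYP-D3/TZVP; the set assigned each saddle point to its reaction with a trained classifier and reports no path followed from any of them at a DFT level; bond orders and charges are ours, at B3LYP-D3(BJ)/def2-SVP on the data set's geometries. On which member has which barrier: the blind forecast that the hydroxy member would have the lower barrier does not hold: the barrier in electronic energy at B3LYP-D3/TZVP in the gas phase (above the reactant as the data set optimised it on its own) for the hydroxy member, 85.9 kcal/mol, is higher than that for the methyl member, 83.7 kcal/mol. Put as one difference, the barrier in electronic energy at B3LYP-D3/TZVP in the gas phase (above the reactant as the data set optimised it on its own) of the hydroxy member lies 2.2 kcal/mol above that of the methyl member. The blind forecast of 3.0 kcal/mol for the gap by which the hydroxy member would lie below the other, both barriers taken in electronic energy at B3LYP-D3/TZVP in the gas phase (above the reactant as the data set optimised it on its own), came out 5.2 kcal/mol too large.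

Now the two saddle points side by side. For charges and bond orders, the charges are IAO charges and the bond orders are of Wiberg's kind, in the IAO basis, at B3LYP-D3(BJ)/def2-SVP on the data set's geometries. The group stands on C5. The bonds to ask about are those of C5, and with them N7-H7. For the hydroxy case, at the transition state of the hydroxy member, N7-H7 is further along than C5-H7. For the methyl case, at the transition state of the methyl member, N7-H7 is further along than C5-H7. Going through the list of quantities, the two members are about the same in the share of its change in bond order that C5-H7 has made, the share of its change in bond order that N7-H7 has made, the share of its change in bond order that C5-C6 has made, the charge on H7 and the charge on N7, all at the transition state. As for position, the transition state is central in both members.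

What differs is the carbon that bears the varied group: the charge on C5 at the transition state of the methyl member, -0.43 e, is more negative than that at the transition state of the hydroxy member, -0.21 e. Its neighbour in the ring has 0.45 e on C6 at the transition state of the hydroxy member and 0.47 e on C6 at the transition state of the methyl member.

Finally the product side of each step: the reaction energy in electronic energy at B3LYP-D3/TZVP in the gas phase (between the molecules of the two sides, each as the data set optimised it on its own) for the methyl member, 14.4 kcal/mol, is lower than that for the hydroxy member, 18.4 kcal/mol.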